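`CCOC(=O)[C:9]1=[C:3](C)[CH2:5][O:4][C:8](=O)[CH2:2]1`

If I swap the ethoxycarbonyl group on C9 for an acetoxy group, what happens to the loss of carbon dioxide from this ring?

The two structures differ in one group only, the one on C9: `CCOC(=O)[C:9]1=[C:3](C)[CH2:5][O:4][C:8](=O)[CH2:2]1` carries an ethoxycarbonyl group there, and `CC(=O)O[C:9]1=[C:3](C)[CH2:5][O:4][C:8](=O)[CH2:2]1` carries an acetoxy group. Everything else is the same six-membered ring. Walk around it with me: C9 is double-bonded to C3, C3 bears a methyl group, then come C5, O4 and the carbonyl carbon C8, and C2 closes the ring back to C9.

Now read the reaction: `CCOC(=O)[C:9]1=[C:3](C)[CH2:5][O:4][C:8](=O)[CH2:2]1>>CCOC(=O)[C:9]([C:3](C)=[CH2:5])=[CH2:2].O=[C:8]=[O:4]`. C2-C8 and C5-O4 break, and O4 leaves with C8 as carbon dioxide. C2-C9, C3-C5 and O4-C8 each rise to a double bond, while C9-C3 drops to a single bond. The varied group therefore sits on an atom that keeps its three neighbours, although both of its ring bonds change order. C9 also stands next to C2, an atom that loses a bond.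

That leaves three questions for you to keep in mind. How high is the barrier with each group? How far has each breaking bond come at the transition state? Where does the step end?

Start with the barrier. Throughout, energies are given in electronic energy at ωB97M-V/def2-TZVP//B3LYP-D3(BJ)/def2-SVP in the gas phase, unless something else is named, and a barrier is counted from the reactant at its lowest located minimum. In the calculation, from the acetoxy member to the ethoxycarbonyl member the barrier in electronic energy above the reactant at its lowest located minimum at ωB97M-V/def2-TZVP//B3LYP-D3(BJ)/def2-SVP in the gas phase goes up by 6.0 kcal/mol, from 44.5 kcal/mol to 50.5 kcal/mol.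

Now look at the two transition states, one bond at a time. Bond orders are Wiberg bond orders in the IAO basis, at B3LYP-D3(BJ)/def2-SVP. C2 is the neighbour of C9, and the bond to ask about is C2-C8. How far has it come? The share of its change in bond order that C2-C8 has made at the transition state of the acetoxy member, 31%, is smaller than that at the transition state of the ethoxycarbonyl member, 38%.

Then take C5-O4, at the other side of the ring. C5-O4 is further along than C2-C8 at the transition state of the ethoxycarbonyl member, and at the transition state of the acetoxy member, C5-O4 is further along than C2-C8. Set side by side, the two members are about the same in the mean share of their change in bond order that the two breaking bonds have made and the share of its change in bond order that C5-O4 has made, all at the transition state.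

How evenly do the bonds change? The synchronicity at the transition state of the acetoxy member, 0.61, is smaller than that at the transition state of the ethoxycarbonyl member, 0.70. And where on the path does the saddle point lie? The transition state is central in both members.

Now for the end of the step, with carbon dioxide gone. The reaction energy in electronic energy between the separate, relaxed molecules of the two sides at ωB97M-V/def2-TZVP//B3LYP-D3(BJ)/def2-SVP in the gas phase for the ethoxycarbonyl member, 5.7 kcal/mol, is higher than that for the acetoxy member, 2.9 kcal/mol.

Finally, look at the barriers once more, from the method that produced the geometries: the barrier in electronic energy above the reactant at its lowest located minimum at B3LYP-D3(BJ)/def2-SVP in the gas phase for the acetoxy member, 39.4 kcal/mol, is lower than that for the ethoxycarbonyl member, 44.7 kcal/mol.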